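Look at the groups on the reacting atoms in `Fc1ccc([N:8]=[N+:1]=[N-:3])cc1.C[C:5]#[C:4]Br>>C[c:5]1[n:3][n:1][n:8](-c2ccc(F)cc2)[c:4]1Br`. As drawn, from left to right, this step is a 1,3-dipolar cycloaddition of an azide to an alkyne.

What sits on the azide? Its three nitrogens run in a chain: N8, N1, N3. N8 carries a benzene ring, and that ring bears a fluorine on the carbon opposite the one joined to N8. N1, the middle nitrogen, is drawn with a formal positive charge, and N3, the end nitrogen, with a formal negative charge and no substituent. N8-N1 and N1-N3 are both drawn as double bonds.

What sits on the alkyne? C4 and C5 are joined by a triple bond. C4 carries a bromine atom and C5 carries a methyl group.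

Which atoms meet? You can read that off the labels in the product: N8 is bonded to C4, and N3 is bonded to C5. Two bonds form, N8-C4 and N3-C5, and no bond breaks. At the saddle point the reacting atoms N8, N1, N3, C5 and C4 form a ring of five atoms.

What about the bonds already there? N8-N1 and N1-N3, drawn double in the azide, and C4-C5, drawn triple in the alkyne, are all bonds of the new ring in the product. That ring holds three nitrogens and two carbons, and the formal charges are gone. N8 keeps its fluorinated benzene ring, C4 its bromine and C5 its methyl group, while N1 and N3 bear no substituent.

Barriers from the separated molecules, in electronic energy, in the gas phase, on geometries optimised at B3LYP-D3(BJ)/def2-SVP. This step's barrier reads 24.2 kcal/mol at M06-2X/def2-TZVP and 21.1 kcal/mol at ωB97M-V/def2-TZVP, a move by -3.1 kcal/mol. Eight of ten of the 131 steps of its class computed alike show a move between -3.2 kcal/mol and -2.3 kcal/mol, with a median of -2.7 kcal/mol: this step lies inside that span. For a next step of this class computed alike: add the class's median to the barrier at M06-2X/def2-TZVP and allow for 0.5 kcal/mol: in eight of ten or more of these steps the sum lay that near the barrier at ωB97M-V/def2-TZVP. This step's own sum, 21.5 kcal/mol, misses its barrier at ωB97M-V/def2-TZVP by 0.4 kcal/mol: within the allowance; taken as it is, the barrier at M06-2X/def2-TZVP misses that at ωB97M-V/def2-TZVP by 3.1 kcal/mol; this step is one of the 131 steps counted.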